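The step as drawn is `Fc1co[c:6]([N:4]=[N+:2]=[N-:7])[n:5]1>>Fc1co[c:6]2[n:4][n:2][n:7][n:5]12`. As drawn, from left to right, this step is an azide-tetrazole ring closure. No bond is drawn as broken, and the one bond to be made is N5-N7. The reactant `[N-:7]=[N+:2]=[N:4][c:6]1[n:5]c(F)co1` is an oxazole ring with an azide chain on C6: C6 carries N4, N4 is joined to N2, and N2 is joined to the terminal N7. N2 bears the formal positive charge and N7 the formal negative charge. C6 lies between the ring oxygen and the ring nitrogen N5, and the other neighbour of N5 is the ring carbon that bears fluorine. N5-N7 closes a new ring of five atoms, C6, N4, N2, N7 and N5, in the product `Fc1co[c:6]2[n:4][n:2][n:7][n:5]12`, and this ring is fused to the oxazole ring along C6-N5. C6-N4 rises to a double bond. C6-N5 drops to a single bond, and so does N4-N2. The product carries no formal charges. The zero of every barrier is the reactant at its lowest located minimum; the geometries are those optimised in the gas phase, and a solvent model enters by single-point energies on them; one level serves throughout, B3LYP-D3(BJ)/def2-SVP, and the energies are electronic. For this step the calculation gives a barrier of 33.1 kcal/mol in the gas phase and of 32.8 kcal/mol in a conductor-like polarizable continuum model of toluene, and the shift is -0.3 kcal/mol. With 414 steps of this class counted, the shifts centre on a median of -0.6 kcal/mol, with eight of ten inside -0.9 kcal/mol to -0.2 kcal/mol; this step, itself counted, lies within that span. If a further step of this class is in question, the barrier in the gas phase less 0.6 kcal/mol serves as the estimate of the one in the conductor-like model of toluene; the margin that goes with the estimate is 0.4 kcal/mol, the farthest that the span runs from its median; no error of a continuum model is in that margin, only the spread of the shift; the margin of this class is larger than half of its median shift (0.4 kcal/mol against 0.6 kcal/mol): in eight of ten counted steps the barrier shifts the same way, by -0.9 kcal/mol at one end and -0.2 kcal/mol at the other. Taking this step as the case, 33.1 kcal/mol less 0.6 kcal/mol is 32.5 kcal/mol, and the calculation in the conductor-like model of toluene has 32.8 kcal/mol; the two lie 0.3 kcal/mol apart, inside the margin; with nothing taken off the gap would be the same, 0.3 kcal/mol.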